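`C=[C:3](C/[C:6](C)=[CH:5]\C)[CH:4]=O`

Look at C3, C4, C5 and C6 in `C=[C:3](C/[C:6](C)=[CH:5]\C)[CH:4]=O>>C=[C:3]1C[C@:6]1(C)[C@H:5](C)[CH:4]=O`: which bonds have to be made and which broken among them? The bonds that change in this step: two carbon-carbon bonds form, a carbon-carbon bond breaks and a carbon-carbon double bond becomes a single bond; the members of its class, steps that start from one molecule, drawn from a public data set and recomputed here, share this pattern. In the steps of one class the same bonds change and the same ones share an atom; the members have at most 10 non-hydrogen atoms.

Now put labels on those changes. C3-C6 and C4-C5 form, C3-C4 breaks, and C6-C5 drops to a single bond. What do you have at the start? You have one open-chain molecule with two carbon-carbon double bonds and a formyl group. C3 carries a terminal methylene through a double bond, and it also bears C4, the formyl carbon. A single methylene carbon links C3 to C6. C6 bears a methyl group and is double-bonded to C5, and C5 bears one hydrogen and a methyl group. And what is new in the product? The new bond C3-C6 closes a three-membered carbon ring, made up of C3, C6 and the linking methylene carbon. C3 is now a ring atom bearing the terminal methylene. C6 is a ring atom with four carbon neighbours: C3, C5, the linking methylene carbon and its methyl carbon. C5 now bears the formyl group through the new bond C4-C5, and C5 and C6 are both drawn as stereocentres.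

In this class one molecule passes through the saddle point; level, geometries and harmonic frequencies: B3LYP-D3(BJ)/def2-SVP, gas phase; both barriers count from the minimum at the reactant end of the path. A barrier with zero-point energy is the electronic barrier plus the change in the energy that vibrations retain at absolute zero. With zero-point energy the barrier of this step reads 78.6 kcal/mol, in electronic energy 80.6 kcal/mol: they differ by the correction, -2.0 kcal/mol. 257 of this class's steps give a median correction of -2.0 kcal/mol; their middle four fifths span -3.1 kcal/mol to -1.3 kcal/mol; the step told here lies inside that range. With only the electronic barrier of a further step in hand: take off 2.0 kcal/mol, keep 1.1 kcal/mol as margin; at least four of five counted steps lay inside. Applied here the rule yields 78.6 kcal/mol, the calculation 78.6 kcal/mol; that leaves 0.0 kcal/mol, which is inside the margin.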